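`O=[S@@:9](c1c(F)c(F)c(F)c(F)c1F)[O:1][CH2:4][C:6]#[CH:8]`

The ring to keep in view has five atoms, S9, O1, C4, C6 and C8, and here is the step as drawn: `O=[S@@:9](c1c(F)c(F)c(F)c(F)c1F)[O:1][CH2:4][C:6]#[CH:8]>>O=[S@:9](c1c(F)c(F)c(F)c(F)c1F)([CH:8]=[C:6]=[CH2:4])=[O:1]`. On the left, S9 carries the pentafluorophenyl ring, a doubly bonded oxygen and O1. O1 is bonded to the methylene carbon C4, C4 to C6, and C6 to the terminal alkyne carbon C8 by a triple bond. On the right, S9 holds C8 directly, and C8, C6 and C4 form a chain of two double bonds. So C8-S9 forms and C4-O1 breaks. C6-C4 rises to a double bond, and O1-S9 gains double-bond character. C8-C6 is triple on the left and double on the right. The step drawn here, read from left to right, is a [2,3] rearrangement of a propargyl sulfinate to an allenyl sulfone.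

Three things are open before any number goes down. How high is this saddle point? From which minimum is the height counted? And how far does the figure move when the same structures go to another level of theory or into a solvent continuum?

For the numbers here, what follows is electronic energy at ωB97M-V/def2-TZVP on geometries from B3LYP-D3(BJ)/def2-SVP in the gas phase wherever nothing else is named, with each barrier counted from the reactant at its lowest located minimum. On that footing, the step has a barrier of 33.4 kcal/mol at ωB97M-V/def2-TZVP//B3LYP-D3(BJ)/def2-SVP in the gas phase, in electronic energy, above the reactant at its lowest located minimum.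

Now the zero. The reactant here is one molecule, so the zero is one of its minima. Which one? The minimum at the reactant end of the path is a starting point of its own, and from it the same saddle point has a barrier of 31.0 kcal/mol at ωB97M-V/def2-TZVP//B3LYP-D3(BJ)/def2-SVP in the gas phase, in electronic energy, above the minimum at the reactant end of the path.

Next the level. Keep the geometries fixed and change only the energy method. Level after level on the same structures (the saddle point and the minima on both sides, from B3LYP-D3(BJ)/def2-SVP), the barrier in electronic energy above the reactant at its lowest located minimum in the gas phase reads 38.9 kcal/mol at B3LYP-D3(BJ)/def2-SVP, 42.3 kcal/mol at M06-2X/6-311+G(d,p), 39.5 kcal/mol at M06-2X/6-31G(d), 35.2 kcal/mol at PBE0-D3(BJ)/def2-SVP and 33.4 kcal/mol at ωB97M-V/def2-TZVP. Each shift against the level that gave the geometries comes next. In electronic energy in the gas phase, the change from B3LYP-D3(BJ)/def2-SVP to M06-2X/6-311+G(d,p)//B3LYP-D3(BJ)/def2-SVP raises the barrier, counted from the reactant at its lowest located minimum, by 3.4 kcal/mol. Next, in electronic energy in the gas phase, the change from B3LYP-D3(BJ)/def2-SVP to M06-2X/6-31G(d)//B3LYP-D3(BJ)/def2-SVP moves the barrier, counted from the reactant at its lowest located minimum, by 0.6 kcal/mol, which counts as about the same. Then, in electronic energy in the gas phase, the change from B3LYP-D3(BJ)/def2-SVP to PBE0-D3(BJ)/def2-SVP//B3LYP-D3(BJ)/def2-SVP lowers the barrier, counted from the reactant at its lowest located minimum, by 3.7 kcal/mol.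

Finally the surroundings. How far does a solvent continuum move the number at the geometry's own level? At B3LYP-D3(BJ)/def2-SVP, in electronic energy, a conductor-like polarizable continuum model of acetonitrile in place of the gas phase lowers the barrier, counted from the reactant at its lowest located minimum, by 1.9 kcal/mol. Then, at B3LYP-D3(BJ)/def2-SVP, in electronic energy, the SMD (solvation model based on density) continuum model of acetonitrile in place of the gas phase lowers the barrier, counted from the reactant at its lowest located minimum, by 2.7 kcal/mol. For the other solvent, at B3LYP-D3(BJ)/def2-SVP, in electronic energy, the SMD (solvation model based on density) continuum model of toluene in place of the gas phase lowers the barrier, counted from the reactant at its lowest located minimum, by 1.4 kcal/mol.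

Where does the step lead? The step has a reaction energy of 0.5 kcal/mol at B3LYP-D3(BJ)/def2-SVP in the gas phase, in electronic energy, between the minima at the two ends of the path. It has a reaction energy of -11.9 kcal/mol at ωB97M-V/def2-TZVP//B3LYP-D3(BJ)/def2-SVP in the gas phase, in electronic energy, between the minima at the two ends of the path.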